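I begin at the reactant end of the path, with the two partners apart on the page and nothing yet joined between them: `[CH:9]#[N+:2][CH2-:6].O=[N+]([O-])c1ccc(C[C:7]#[CH:3])cc1>>O=[N+]([O-])c1ccc(C[C:7]2=[CH:3][CH:9]=[N:2][CH2:6]2)cc1`. The step drawn here, read from left to right, is a 1,3-dipolar cycloaddition of a nitrile ylide to an alkyne.

I read the left side atom by atom. One partner is a chain of three heavy atoms. C9 carries one hydrogen and a triple bond to N2. N2 carries the formal plus charge and a single bond to C6. C6 is a methylene end with the formal minus charge. That is the whole of this partner.

The other partner is a terminal alkyne. C3 carries one hydrogen and a triple bond to C7. C7 is joined to a methylene group, and that group stands on a benzene ring with a nitro group in the para position.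

Now the right side. C9 is bonded to C3, and C6 is bonded to C7. The product holds a five-membered ring. So two bonds form, C9-C3 and C6-C7. C3-C7 is a triple bond on the left and a double bond on the right, and so is C9-N2. The benzene ring and the nitro group are drawn alike on both sides. I commit to that reading of the structures and walk the path from here, asking as I go.

For the numbers, here the level is B3LYP-D3(BJ)/def2-SVP in the gas phase, energies are told in electronic energy and a barrier is measured from the complex of the two partners, save where something else is named. Also, by bond order is meant the Wiberg bond order in the IAO basis.

I go to the atom pairs C9 with C3 and C6 with C7. 2% into the stretch of the path in which the bonds change, the electronic energy at B3LYP-D3(BJ)/def2-SVP in the gas phase stands at 6.8 kcal/mol above the complex of the two partners; C9-C3 is 2.69 Å long (bond order 0.07), C6-C7 is 2.77 Å long (0.05).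

Where on this stretch does the transition state lie? The transition state comes at 27% of the stretch of the path in which the bonds change. How high does it stand? The calculation gives a barrier of 11.5 kcal/mol in electronic energy above the complex of the two partners at B3LYP-D3(BJ)/def2-SVP in the gas phase. Beside it stands a barrier of 13.3 kcal/mol in electronic energy above the complex of the two partners at ωB97M-V/def2-TZVP//B3LYP-D3(BJ)/def2-SVP in the gas phase.

How far have the two new bonds come at that saddle point? At the transition state the two forming bonds stand, on average, at 21% of their change in bond order; under 40% counts as early and over 60% as late, so it is early; the per cent of the stretch measures something else, the place on the way. Does one of them stand in front of the other there? C9-C3 and C6-C7 are about equally far along at the transition state.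

Do C6-C7 and C9-C3 change together along the path, or one after the other? Along the path C6-C7 and C9-C3 change together. Along the path the bonds change in one stage.

I return to the pairs C9 with C3 and C6 with C7. 51% into the stretch of the path in which the bonds change, the electronic energy at B3LYP-D3(BJ)/def2-SVP in the gas phase stands at 0.3 kcal/mol below the complex of the two partners; C9-C3 is 2.14 Å long (bond order 0.57), C6-C7 is 2.21 Å long (0.55).

The point at 51% of that stretch is not the path's end: its energy stands 87.3 kcal/mol above the minimum at the product end of the path. The calculation finds a reaction energy of -87.6 kcal/mol in electronic energy between the minima at the two ends of the path at B3LYP-D3(BJ)/def2-SVP in the gas phase.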